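How high is the barrier of this step, and how far does that number depend on the level of theory?

Let us start with the ring of five reacting atoms at the saddle point, and the drawn reaction tells us which atoms those are: `[N-:3]=[N+:6]=[O:4].C[C:1]#[C:2]c1cc(F)cc(F)c1>>C[c:1]1[n:3][n:6][o:4][c:2]1-c1cc(F)cc(F)c1`. Read round that ring, they are C1, C2, O4, N6 and N3.

The step drawn here, read from left to right, is a 1,3-dipolar cycloaddition of nitrous oxide to an alkyne.

Now look at what the drawing asks for. Nitrous oxide is a chain of three atoms, N3, N6 and O4, with N6 in the middle. The alkyne has C1 carrying the methyl group and C2 carrying the difluorophenyl ring. Two bonds form: O4-C2 and N3-C1. The bond C2-C1 is drawn as a triple bond in the alkyne and as a ring bond in the product, whose new ring holds five atoms.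

The saddle point and the minima on both sides were optimised at B3LYP-D3(BJ)/def2-SVP in the gas phase. Every other level here is a single point on those structures. So the open questions are these. How high is the barrier at the level of the optimisation? What does each of the other levels give? And how far does each one stand from the first?

The setting, unless another is named: electronic energy, B3LYP-D3(BJ)/def2-SVP, the gas phase; a barrier is measured from the complex of the two partners.

To reach the product, the step faces a 29.1 kcal/mol barrier above the complex of the two partners, in electronic energy at B3LYP-D3(BJ)/def2-SVP in the gas phase. The first single point keeps the basis set and gives a 31.0 kcal/mol barrier above the complex of the two partners, in electronic energy at B3LYP/def2-SVP//B3LYP-D3(BJ)/def2-SVP in the gas phase. A change of basis set brings a 27.1 kcal/mol barrier above the complex of the two partners, in electronic energy at B3LYP-D3(BJ)/6-31G(d)//B3LYP-D3(BJ)/def2-SVP in the gas phase. Another functional on the original basis set yields a 29.5 kcal/mol barrier above the complex of the two partners, in electronic energy at PBE0-D3(BJ)/def2-SVP//B3LYP-D3(BJ)/def2-SVP in the gas phase. A further functional on that basis set yields a 33.2 kcal/mol barrier above the complex of the two partners, in electronic energy at ωB97X-D/def2-SVP//B3LYP-D3(BJ)/def2-SVP in the gas phase. The remaining single point changes both functional and basis set, and there the step faces a 36.2 kcal/mol barrier above the complex of the two partners, in electronic energy at M06-2X/def2-TZVP//B3LYP-D3(BJ)/def2-SVP in the gas phase.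

What about the two ends of the path? The optimisation level itself gives a reaction energy of -39.1 kcal/mol between the minima at the two ends of the path, in electronic energy at B3LYP-D3(BJ)/def2-SVP in the gas phase. The first single point gives a reaction energy of -36.7 kcal/mol between the minima at the two ends of the path, in electronic energy at B3LYP/def2-SVP//B3LYP-D3(BJ)/def2-SVP in the gas phase. With the change of basis set, the step shows a reaction energy of -43.3 kcal/mol between the minima at the two ends of the path, in electronic energy at B3LYP-D3(BJ)/6-31G(d)//B3LYP-D3(BJ)/def2-SVP in the gas phase. The next functional yields a reaction energy of -45.0 kcal/mol between the minima at the two ends of the path, in electronic energy at PBE0-D3(BJ)/def2-SVP//B3LYP-D3(BJ)/def2-SVP in the gas phase. After it comes a reaction energy of -43.3 kcal/mol between the minima at the two ends of the path, in electronic energy at ωB97X-D/def2-SVP//B3LYP-D3(BJ)/def2-SVP in the gas phase. The remaining single point brings a reaction energy of -38.1 kcal/mol between the minima at the two ends of the path, in electronic energy at M06-2X/def2-TZVP//B3LYP-D3(BJ)/def2-SVP in the gas phase.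

That leaves your second question, so let us take the barriers level by level, in the same order. To begin, going from B3LYP-D3(BJ)/def2-SVP to B3LYP/def2-SVP//B3LYP-D3(BJ)/def2-SVP, in electronic energy in the gas phase, raises the barrier, counted from the complex of the two partners, by 1.9 kcal/mol. For the basis set, going from B3LYP-D3(BJ)/def2-SVP to B3LYP-D3(BJ)/6-31G(d)//B3LYP-D3(BJ)/def2-SVP, in electronic energy in the gas phase, lowers the barrier, counted from the complex of the two partners, by 2.0 kcal/mol. Turning to the next functional, going from B3LYP-D3(BJ)/def2-SVP to PBE0-D3(BJ)/def2-SVP//B3LYP-D3(BJ)/def2-SVP, in electronic energy in the gas phase, moves the barrier, counted from the complex of the two partners, by 0.4 kcal/mol, which counts as about the same. Then, going from B3LYP-D3(BJ)/def2-SVP to ωB97X-D/def2-SVP//B3LYP-D3(BJ)/def2-SVP, in electronic energy in the gas phase, raises the barrier, counted from the complex of the two partners, by 4.1 kcal/mol. Finally, going from B3LYP-D3(BJ)/def2-SVP to M06-2X/def2-TZVP//B3LYP-D3(BJ)/def2-SVP, in electronic energy in the gas phase, raises the barrier, counted from the complex of the two partners, by 7.1 kcal/mol.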